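In `CO[C+]([CH:5]=[CH2:6])[C:7](C)=[CH2:8]>>COC1=[C:7](C)[CH2:8][CH2:6][CH+:5]1` a methoxy group sits on the unlabelled carbon that bears the formal positive charge, and this carbon stands next to both alkene arms of the cation. The step drawn here, read from left to right, is a 4 pi electrocyclic ring closure of a pentadienyl cation. One arm is a plain vinyl group: C5 carries one hydrogen and is joined to the cationic carbon, and C6 is a methylene end with two hydrogens. The other arm is an isopropenyl group: C7 is joined to the cationic carbon, carries a methyl group and has no hydrogen, and C8 is again a methylene end. The chain of five carbons runs C6, C5, the methoxy-bearing carbon, C7, C8, and its two ends are the atoms that meet. Neither end carries anything beyond its two hydrogens. The methyl group stands on the neighbour of C8, and the neighbour of C6 carries only a hydrogen. The methoxy group stands at the middle of the chain, two atoms from each end. One bond forms between the ends: C6-C8 is the new bond. C6-C5 drops to a single bond, and C7-C8 drops to a single bond. The product has a new five-membered carbocycle, closed by C6-C8. C6 and C8 are now ring methylene carbons, the methoxy-bearing carbon and C7 share the ring's double bond, and C5 bears one hydrogen and the formal positive charge. Barriers from the reactant at its lowest located minimum, in electronic energy, in the gas phase, on geometries optimised at B3LYP-D3(BJ)/def2-SVP. From B3LYP/def2-SVP to B3LYP-D3(BJ)/def2-SVP this step's barrier goes from 15.2 kcal/mol to 14.8 kcal/mol: by -0.4 kcal/mol. Over 188 steps of the class, computed alike, that change has a median of -1.3 kcal/mol; its middle eight tenths run from -2.4 kcal/mol to -0.2 kcal/mol: this step lies inside that span. What to allow for on a next step of this class computed alike: 1.1 kcal/mol around the barrier at B3LYP/def2-SVP with the class's median added, as in eight of ten or more of these steps. On this step itself 15.2 kcal/mol with the median added gives 13.9 kcal/mol, 0.9 kcal/mol from the 14.8 kcal/mol at B3LYP-D3(BJ)/def2-SVP: within that allowance; without the median added the miss is 0.4 kcal/mol; this step is itself among the 188 steps counted.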